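I start with the diene, `CS(=O)(=O)[C:2]([CH:9]=[CH2:3])=[CH2:1]`. The methylsulfonyl group sits on C2, right beside the methylene end C1. The other methylene end, C3, is joined to C2 through C9. Now the partner, `CC(=O)OC[CH:7]=[O:6]`. The aldehyde carbon C7 carries the acetoxymethyl group, and O6 is double-bonded to C7. The product side is `CC(=O)OC[C@@H:7]1[CH2:3][CH:9]=[C:2](S(C)(=O)=O)[CH2:1][O:6]1`.

The step drawn here, read from left to right, is a hetero-Diels-Alder reaction of a diene with a heterodienophile.

I read the bonds off the drawing. Two bonds must form: C3-C7 and C1-O6. C7-O6 drops to a single bond. C3-C9 and C2-C1 each drop to a single bond, and C9-C2 rises to a double bond. The drawn product holds a ring of six atoms: C7, C3, C9, C2, C1 and O6.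

I take the geometries from B3LYP-D3(BJ)/def2-SVP. The saddle point and the minima on both sides were optimised there, and every other level is a single point on those geometries. At the saddle point the reacting atoms form a ring of six atoms, and the shape is exo, with the acetoxymethyl group as the reference.

Three questions now. How high is the barrier at the geometry's own level? What does each other level give on these structures? How far does each barrier stand from the geometry's own?

Energies are given in electronic energy at B3LYP-D3(BJ)/def2-SVP in the gas phase and a barrier is counted from the separated molecules, unless something else is named. The calculation finds a 16.2 kcal/mol barrier above the separated molecules, in electronic energy at B3LYP-D3(BJ)/def2-SVP in the gas phase. I change the basis set and have a 19.5 kcal/mol barrier above the separated molecules, in electronic energy at B3LYP-D3(BJ)/def2-TZVP//B3LYP-D3(BJ)/def2-SVP in the gas phase. I go back to the geometry's basis set with another functional and have a 14.6 kcal/mol barrier above the separated molecules, in electronic energy at PBE0-D3(BJ)/def2-SVP//B3LYP-D3(BJ)/def2-SVP in the gas phase. Then I take a third functional with two basis sets. One gives a 20.9 kcal/mol barrier above the separated molecules, in electronic energy at M06-2X/6-311+G(d,p)//B3LYP-D3(BJ)/def2-SVP in the gas phase. The other gives a 21.9 kcal/mol barrier above the separated molecules, in electronic energy at M06-2X/def2-TZVP//B3LYP-D3(BJ)/def2-SVP in the gas phase.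

Now the far end of the step, the product against the starting molecules. I keep the same order. I begin with a reaction energy of -32.1 kcal/mol between the separate, relaxed molecules of the two sides, in electronic energy at B3LYP-D3(BJ)/def2-SVP in the gas phase. Next stands a reaction energy of -23.6 kcal/mol between the separate, relaxed molecules of the two sides, in electronic energy at B3LYP-D3(BJ)/def2-TZVP//B3LYP-D3(BJ)/def2-SVP in the gas phase. Then comes a reaction energy of -40.1 kcal/mol between the separate, relaxed molecules of the two sides, in electronic energy at PBE0-D3(BJ)/def2-SVP//B3LYP-D3(BJ)/def2-SVP in the gas phase. After that I have a reaction energy of -31.9 kcal/mol between the separate, relaxed molecules of the two sides, in electronic energy at M06-2X/6-311+G(d,p)//B3LYP-D3(BJ)/def2-SVP in the gas phase. The list closes with a reaction energy of -30.7 kcal/mol between the separate, relaxed molecules of the two sides, in electronic energy at M06-2X/def2-TZVP//B3LYP-D3(BJ)/def2-SVP in the gas phase.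

Back to the barrier, and to the third question. I go through the levels once more, one at a time. From B3LYP-D3(BJ)/def2-SVP to B3LYP-D3(BJ)/def2-TZVP//B3LYP-D3(BJ)/def2-SVP the barrier, counted from the separated molecules, rises by 3.3 kcal/mol; both barriers are in electronic energy in the gas phase. Next, from B3LYP-D3(BJ)/def2-SVP to PBE0-D3(BJ)/def2-SVP//B3LYP-D3(BJ)/def2-SVP the barrier, counted from the separated molecules, falls by 1.6 kcal/mol; both barriers are in electronic energy in the gas phase. Then, from B3LYP-D3(BJ)/def2-SVP to M06-2X/6-311+G(d,p)//B3LYP-D3(BJ)/def2-SVP the barrier, counted from the separated molecules, rises by 4.7 kcal/mol; both barriers are in electronic energy in the gas phase. And finally, from B3LYP-D3(BJ)/def2-SVP to M06-2X/def2-TZVP//B3LYP-D3(BJ)/def2-SVP the barrier, counted from the separated molecules, rises by 5.7 kcal/mol; both barriers are in electronic energy in the gas phase.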